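Both paths start from the same two molecules, the azide `COC(=O)[N:6]=[N+:2]=[N-:5]` and the alkene `CC(=O)N[CH:7]=[CH2:8]`. Start with the azide: N6 carries the ester group, N2 stands in the middle of the nitrogen chain, and N5 is the bare end. On the alkene, C7 carries the nitrogen of the acetamide group and C8 is the plain methylene end. Whichever way the two molecules meet, each end of the azide takes a new bond to one alkene carbon, and a five-membered ring of N6, N2, N5 and the two carbons closes. Each path forms two bonds, and no bond is drawn as breaking. In both products C7-C8 drops to a single bond and N6-N2 drops to a single bond. The ester group stays on N6 and the acetamide group stays on C7 throughout, so neither substituent moves; what differs is the neighbour each ring atom gets.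

The fork is a matter of which carbon goes to which nitrogen. On the substituted carbon at substituted nitrogen path, drawn as `COC(=O)[N:6]=[N+:2]=[N-:5].CC(=O)N[CH:7]=[CH2:8]>>COC(=O)[N:6]1[N:2]=[N:5][CH2:8][C@H:7]1NC(C)=O`, N6-C7 and N5-C8 form, and the acetamide group ends up on the ring carbon next to N6. On the substituted carbon at terminal nitrogen path, drawn as `COC(=O)[N:6]=[N+:2]=[N-:5].CC(=O)N[CH:7]=[CH2:8]>>COC(=O)[N:6]1[N:2]=[N:5][C@H:7](NC(C)=O)[CH2:8]1`, N6-C8 and N5-C7 form, and the acetamide group ends up on the ring carbon next to N5. Those are two different products from one pair of starting materials, and anyone planning to make one of them has three questions. How far have the new bonds come at each transition state? How high is each barrier? And where does the charge sit at each transition state?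

Take the bonds. The charges are IAO charges and the bond orders are of Wiberg's kind, in the IAO basis, at B3LYP-D3(BJ)/def2-SVP. At both transition states the reacting atoms form a ring of five atoms. N6-C7 has made 25% of its change in bond order at the transition state of the substituted carbon at substituted nitrogen path, and N5-C8 has made 41% of its change in bond order. Turning to the rival pair, N6-C8 has made 37% of its change in bond order at the transition state of the substituted carbon at terminal nitrogen path, and N5-C7 has made 33% of its change in bond order.

Now the heights of the two passes. Here the level is ωB97M-V/def2-TZVP//B3LYP-D3(BJ)/def2-SVP in the gas phase, energies are told in electronic energy and a barrier is measured from the separated molecules, save where something else is named. From the substituted carbon at substituted nitrogen path to the substituted carbon at terminal nitrogen path the barrier in electronic energy above the separated molecules at ωB97M-V/def2-TZVP//B3LYP-D3(BJ)/def2-SVP in the gas phase goes up by 5.3 kcal/mol, from 19.9 kcal/mol to 25.2 kcal/mol. The substituted carbon at substituted nitrogen path is favoured over the substituted carbon at terminal nitrogen path, of the paths computed.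

What tells the two transition states apart? Where does each stand on the way to its product? The transition state is early in both paths. Within each transition state, how do the two new bonds compare? At the transition state of the substituted carbon at substituted nitrogen path, N6-C7 is less advanced than N5-C8. N6-C8 and N5-C7 are about equally far along at the transition state of the substituted carbon at terminal nitrogen path. For the products themselves, the reaction energy in electronic energy between the separate, relaxed molecules of the two sides at ωB97M-V/def2-TZVP//B3LYP-D3(BJ)/def2-SVP in the gas phase on the substituted carbon at substituted nitrogen path, -30.5 kcal/mol, is lower than that on the substituted carbon at terminal nitrogen path, -28.2 kcal/mol. A second pair of barriers belongs beside these: the barrier in electronic energy above the separated molecules at B3LYP-D3(BJ)/def2-SVP in the gas phase on the substituted carbon at substituted nitrogen path, 11.9 kcal/mol, is lower than that on the substituted carbon at terminal nitrogen path, 17.6 kcal/mol.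

That leaves the charges, atom by atom. The alkene carbons carry 0.02 e on C7 at the transition state of the substituted carbon at substituted nitrogen path and -0.31 e on C8. On the rival transition state they carry -0.25 e on C8 at the transition state of the substituted carbon at terminal nitrogen path and -0.05 e on C7. The nitrogen with the ester group is N6, and here the charge on N6 at the transition state of the substituted carbon at terminal nitrogen path, -0.20 e, is more positive than that at the transition state of the substituted carbon at substituted nitrogen path, -0.27 e. At the bare end of the azide, the charge on N5 at the transition state of the substituted carbon at terminal nitrogen path, -0.16 e, is more negative than that at the transition state of the substituted carbon at substituted nitrogen path, -0.09 e. Does the charge on N5 at the transition state go along with the barrier?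

In this pair the lower barrier in electronic energy above the separated molecules at ωB97M-V/def2-TZVP//B3LYP-D3(BJ)/def2-SVP in the gas phase goes with the less negative charge on N5 at the transition state.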